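`C[N-:5][N+:3]#[C:6]C(F)(F)F.C1CC1[CH:8]=[CH2:4]`

What changes, atom by atom, when these two molecules become one?

The ring of atoms in which the bonds change runs through N5, N3, C6, C8 and C4, and the whole step reads `C[N-:5][N+:3]#[C:6]C(F)(F)F.C1CC1[CH:8]=[CH2:4]>>C[N:5]1[N:3]=[C:6](C(F)(F)F)[C@@H:8](C2CC2)[CH2:4]1`. As drawn, from left to right, this step is a 1,3-dipolar cycloaddition of a nitrile imine to an alkene.

Take the left side one molecule at a time. One of them, `C[N-:5][N+:3]#[C:6]C(F)(F)F`, is the nitrile imine: a chain of three atoms, with a formal negative charge on N5, a formal positive charge on N3 and a triple bond between N3 and C6. A methyl group stands on N5 and a trifluoromethyl group on C6. The other, `[CH2:4]=[CH:8]C1CC1`, is the alkene, with its double bond between C8 and C4. A cyclopropyl group stands on C8, and C4 is a methylene end.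

On the right stands one neutral molecule, `C[N:5]1[CH2:4][C@H:8](C2CC2)[C:6](C(F)(F)F)=[N:3]1`, with a five-membered ring. Two bonds are new: C6-C8 links the two molecules at one end of the chain, and N5-C4 links them at the other. No drawn link between two atoms is gone entirely. C8-C4 drops to a single bond. C6-N3 is a double bond on the right, and the formal charges on N5 and N3 are gone. C8 is a stereocentre on the right side, in the one configuration drawn.

Throughout this class two molecules become one; the two reaction energies told here are taken between the separate, relaxed molecules of the two sides, as the product side's energy less the reactant side's; energies, geometries and harmonic frequencies alike come from B3LYP-D3(BJ)/def2-SVP, gas phase. The electronic reaction energy of this step, -70.3 kcal/mol, becomes -65.3 kcal/mol with zero-point energy: the correction amounts to +5.0 kcal/mol. Joining two molecules into one turns part of their free motion into vibrations; each vibration holds zero-point energy even at absolute zero, and the product side carries more of that energy. For the 22,029 computed steps of whatever class in which two molecules become one, the largest with 28 non-hydrogen atoms, the correction has a median of +4.5 kcal/mol, and four in five lie between +3.4 kcal/mol and +5.6 kcal/mol; for a similar step of a class not counted here: add 4.5 kcal/mol to its electronic reaction energy; margin 1.1 kcal/mol. That count is mostly of cycloadditions, though, and a whole class of any kind can lie outside its margin. Narrowed to this class (324 counted steps) the median correction is +5.7 kcal/mol and four in five fall between +4.5 kcal/mol and +6.3 kcal/mol; this step lies inside that range. The reaction energy with zero-point energy of a further step of this class is estimated by its electronic reaction energy plus 5.7 kcal/mol, the margin being 1.2 kcal/mol, as far as that range reaches from the median; both margins are on the correction between the two kinds of energy, neither on the level's own error. Worked on this step, the rule by the count of molecules gives -65.8 kcal/mol; computed: -65.3 kcal/mol; 0.5 kcal/mol apart, inside the count's margin of 1.1 kcal/mol. With the class's median instead, -70.3 kcal/mol plus 5.7 kcal/mol makes -64.6 kcal/mol, 0.7 kcal/mol away from the computed -65.3 kcal/mol, inside the class's margin of 1.2 kcal/mol; on this step the rule by the count of molecules is the closer of the two.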